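`C/[CH:8]=[C:7](O)\[C:3](C)=[CH:5]\N`

The bonds at stake are C5-C8, C7-C8, C7-C3 and C3-C5: `C/[CH:8]=[C:7](O)\[C:3](C)=[CH:5]\N>>C[CH:8]1[C:7](O)=[C:3](C)[CH:5]1N`. The class of this step gathers steps that start from one molecule, drawn from a public data set and recomputed alike, in each of which, as here, a carbon-carbon bond forms, a carbon-carbon single bond becomes a double bond and two carbon-carbon double bonds become single bonds. The class takes in which changing bonds share an atom and leaves out all else in a structure; in size the members go up to 10 non-hydrogen atoms. The reactant is an open-chain diene with four carbons in a row, C8, C7, C3 and C5: a double bond C7-C8 at one end of the row, a double bond C3-C5 at the other, and the single bond C7-C3 between them. C8, a chain carbon at the end of the row, carries a methyl group and one hydrogen. C7 carries a hydroxyl group. C3 carries a methyl group. C5, at the other end of the row, carries an amino group and one hydrogen. The new bond C5-C8 joins the two ends of the row and closes a four-membered carbon ring, which is the product. C7-C8 drops to a single bond, and C3-C5 drops to a single bond. C7-C3 rises to a double bond inside the new ring, with the hydroxyl group on C7 and the methyl group on C3. C8 and C5 end as saturated ring carbons, C8 bearing a methyl group and a hydrogen, C5 an amino group and a hydrogen. Geometries from B3LYP-D3(BJ)/def2-SVP; on them electronic energies in the gas phase, barriers from the minimum at the reactant end of the path. At M06-2X/def2-TZVP this step's barrier is 36.8 kcal/mol, at ωB97M-V/def2-TZVP 35.7 kcal/mol: a move by -1.1 kcal/mol. For that change the class's median is -1.5 kcal/mol over 388 steps computed alike; eight of ten lie between -1.9 kcal/mol and -1.1 kcal/mol; this step lies at the upper edge of that span. What carries over to a next step computed alike is the barrier at M06-2X/def2-TZVP plus the class's median, with an allowance of 0.4 kcal/mol, as an estimate of the barrier at ωB97M-V/def2-TZVP: of the steps counted, eight of ten or more bear that out. Two distances for this step: 1.1 kcal/mol between its barriers at M06-2X/def2-TZVP and at ωB97M-V/def2-TZVP as they stand, 0.4 kcal/mol once the median is added (35.3 kcal/mol): the latter is within the allowance. This step is one of the 388 steps counted.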